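`CO[C:9]1=[CH:1][CH:6]=[CH:4]C1.O=C[C:8](Br)=[CH2:7]`

On seeing the structures, the forecaster thought of a single ring-forming addition of a five-membered cyclic diene to a substituted alkene. As drawn, C4-C7 forms and C9-C8 forms. C9 bears the methoxy group, C8 bears the bromine and the formyl group, and C7 is a plain methylene end.

Which of the new bonds would be further along? The forecaster reasoned that C4-C7 joins two lightly substituted carbons and should therefore be the shorter contact at the saddle point. It reasoned that making this bond would leave positive character next to the methoxy group and negative character toward the carbonyl group. The forecaster expected C9-C8 to stay long, since both of its carbons would end up carrying four non-hydrogen neighbours and since the charge separation should be welcome.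

Where on the path would the saddle point sit? The forecaster argued that even the shorter contact should still be some way from its final length, so the transition state should come early.

How high would the barrier be? The forecaster thought that the methoxy group should speed the diene and that the enal should be a willing partner. It reasoned that joining two substituted carbons would cost energy, and that bringing two molecules into one should add to a free-energy barrier.

Now to the calculation, and the names come in here: partner A is `CO[C:9]1=[CH:1][CH:6]=[CH:4]C1`, which bears C1, C4, C6 and C9, and partner B is `[CH2:7]=[C:8](Br)C=O`, which bears C7 and C8. The reacting atoms form a ring of six at an endo transition state, with the formyl group s-cis to the C7-C8 double bond.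

The contact at the methylene end is taken up at once. The optimised saddle point has C4-C7 at 2.02 Å at the transition state. The forecast of 2.10 Å for C4-C7 is 0.08 Å longer than the calculated value and counts as a hit.

The other contact joins the methoxy-bearing carbon to the bromine-bearing one. Here the geometry shows C9-C8 at 2.91 Å. On this distance, the forecast of 2.62 Å for C9-C8 is 0.29 Å shorter than the calculated value.

How far have the bonds come? A convention is needed: by bond order is meant the Wiberg bond order in the IAO basis, by charge the IAO charge, at B3LYP-D3(BJ)/def2-SVP. In these terms, C4-C7 has covered 48% of the way to its product bond order at the transition state, while C9-C8 has covered 9% of the way to its product bond order. As a mean, the two forming bonds have made 28% of their change in bond order on average. Charge has moved between the molecules as well: partner A has given up 0.30 e of charge at the transition state. As for the place of the saddle point, the blind forecast that the transition state would be early holds: this is an early transition state.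

What shape does the path have? The path runs in two stages through a single transition state, with no minimum between them.

The energy remains, and it needs its convention too: unless something else is named, an energy here is a free energy (low modes after Grimme, 1 atm) at PBE0-D3(BJ)/def2-TZVP on geometries from B3LYP-D3(BJ)/def2-SVP in the gas phase, and a barrier is counted from the separated molecules. How do the two molecules pay for the saddle point? In the computed split, the 10.1 kcal/mol of electronic energy to distort partner A, the 10.4 kcal/mol of electronic energy to distort partner B and the electronic interaction energy of -21.2 kcal/mol between them add up to the barrier of -0.7 kcal/mol in electronic energy above the separated molecules at B3LYP-D3(BJ)/def2-SVP in the gas phase. With several functionals and basis sets tried, on the geometries optimised at B3LYP-D3(BJ)/def2-SVP, the saddle point's and those of the minima on both sides, the barrier in free energy (low modes after Grimme, 1 atm) above the separated molecules in the gas phase comes to 15.2 kcal/mol at B3LYP-D3(BJ)/def2-SVP, 14.5 kcal/mol at B3LYP-D3(BJ)/6-31G(d), 13.5 kcal/mol at PBE0-D3(BJ)/def2-SVP, 23.2 kcal/mol at ωB97X-D/def2-TZVP and 16.9 kcal/mol at PBE0-D3(BJ)/def2-TZVP. The blind forecast of 22.0 kcal/mol for the barrier in free energy (low modes after Grimme, 1 atm) above the separated molecules at PBE0-D3(BJ)/def2-TZVP//B3LYP-D3(BJ)/def2-SVP in the gas phase lies 5.1 kcal/mol over the calculated value.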